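I have two sets of numbers for this one step: what do I make of them?

Take the groups on the reacting atoms in the step as drawn, `C[C:8](=[O:6])[N-:5][N+:9]#[C:4]c1cc(F)cc(F)c1>>C[c:8]1[o:6][c:4](-c2cc(F)cc(F)c2)[n:9][n:5]1`.

As drawn, from left to right, this step is a ring closure of an N-acyl nitrile imine to a 1,3,4-oxadiazole.

C8 carries a methyl group, is double-bonded to O6 and is singly bonded to N5. N5 bears a formal negative charge, and its neighbour N9 bears a formal positive charge. N9 is triple-bonded to C4, and C4 carries a phenyl ring with two fluorine atoms, each meta to the ring carbon joined to C4. The reactant is an open chain, and overall it is a neutral molecule with two opposite formal charges.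

The product is a neutral five-membered ring of two carbon atoms, two nitrogen atoms and one oxygen atom, with no formal charges. Its ring runs from O6 to C4, N9, N5 and C8, and back to O6. One new bond appears in the drawing: C4-O6 forms, and that closes the ring. No bond between two atoms is gone. Three bonds change as drawn: C8-O6 drops to a single bond, N5-C8 rises to a double bond, and C4-N9, triple in the reactant, drops to a double bond.

The geometries come from B3LYP-D3(BJ)/def2-SVP and stay the same at both levels; a reaction energy is the difference between the reactant and the product, each at its lowest located minimum; electronic energies in the gas phase are used throughout.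

This step's reaction energy reads -34.1 kcal/mol at B3LYP-D3(BJ)/def2-SVP and -33.0 kcal/mol at B3LYP-D3(BJ)/def2-TZVP; the shift is +1.1 kcal/mol.

For this class (134 counted steps), the median shift is +0.9 kcal/mol, with eight of ten between +0.1 kcal/mol and +1.4 kcal/mol; this step, one of those counted, lies inside that span.

As to a further step of the class, its reaction energy at B3LYP-D3(BJ)/def2-SVP plus 0.9 kcal/mol stands for the one at B3LYP-D3(BJ)/def2-TZVP, give or take 0.8 kcal/mol, as far as that span reaches from the median; such a margin covers the move from one level to the other and says nothing of the error left at the second.

On this step: -34.1 kcal/mol plus 0.9 kcal/mol gives -33.2 kcal/mol, where B3LYP-D3(BJ)/def2-TZVP gives -33.0 kcal/mol; the two values lie 0.2 kcal/mol apart, inside the margin. This step's reaction energy is better taken from ωB97M-V/def2-TZVP, which on the same geometries gives -43.4 kcal/mol.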